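Problem. Consider the step `[H]/N=[C:1](\C)[NH:7][C:2](=O)[OH:3]>>[H]/N=[C:1](\C)[OH:3].O=[C:2]=[NH:7]`, in which one molecule gives two. What follows is electronic energy at B3LYP-D3/TZVP in the gas phase wherever nothing else is named, with each barrier counted from the reactant as the data set optimised it on its own. The energies are the RGD1 data set's own, at B3LYP-D3/TZVP; the set assigned the saddle point to this reaction with a trained classifier and reports no path followed from it at a DFT level; bond orders and charges are ours, at B3LYP-D3(BJ)/def2-SVP on the data set's geometries. How high is the barrier, and what is the reaction energy?

Solution. What has to be known before any energy can be asked about? The bonds. In the reactant `[H]/N=[C:1](\C)[NH:7][C:2](=O)[OH:3]`, C1 carries a methyl group and an imino nitrogen, and N7 joins C1 to C2. C2 bears a carbonyl oxygen and the hydroxyl oxygen O3. In the products, O3 sits on C1 in `[H]/N=[C:1](\C)[OH:3]`, while C2 keeps N7 and its carbonyl oxygen in `O=[C:2]=[NH:7]`. So C1-O3 forms, N7-C1 breaks and C2-O3 breaks. As drawn, N7-C2 rises to a double bond.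

What kind of transition state does that demand? The reacting atoms C1, N7, C2 and O3 make a ring of four atoms, in which O3 and N7 each sit between the two carbons.

How high should such a ring stand? The forecaster reasoned that four-centre shifts are orbital-unfavourable, so it expected a high barrier. It thought that the imino nitrogen would make C1 electrophilic enough to accept the oxygen lone pair. It also thought that the carbonyl oxygen on C2 would stabilise the developing isocyanate. The forecaster concluded that these features should keep the barrier below that of a bare four-centre rearrangement.

The calculation gives a 72.5 kcal/mol barrier in electronic energy at B3LYP-D3/TZVP in the gas phase (above the reactant as the data set optimised it on its own). On the height of the climb: the blind forecast of 40.0 kcal/mol for the barrier in electronic energy at B3LYP-D3/TZVP in the gas phase (above the reactant as the data set optimised it on its own) came out 32.5 kcal/mol too low.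

How stretched are the two breaking bonds at the saddle point? The forecaster pictured a fairly synchronous ring, and it expected both breaking bonds to be stretched comparably. It reasoned that N7-C1 should be stretched slightly more, since its cleavage would be driven by growing isocyanate character at C2.

The calculated saddle point has C1-O3 at 1.70 Å and N7-C1 at 1.86 Å and C2-O3 at 1.62 Å at the transition state. For the carbon-nitrogen distance, the forecast of 1.95 Å for N7-C1 came out 0.09 Å too long, which counts as a hit. For the carbon-oxygen distance, the forecast of 1.85 Å for C2-O3 came out 0.23 Å too long.

Distances alone do not tell how much bonding is left, so what do the bond orders show? A definition is needed here: by bond order is meant the Wiberg bond order in the IAO basis, by charge the IAO charge, at B3LYP-D3(BJ)/def2-SVP on the data set's geometries. The calculation finds that the bond order of N7-C1 at the transition state, 0.45, is smaller than that of C2-O3, 0.60. The new bond shows a C1-O3 bond order of 0.54 at the transition state, and the bond that stays in the ring shows an N7-C2 bond order of 1.47. On how far each has come: C1-O3 stands at 50% of its change in bond order, N7-C1 stands at 60% of its change in bond order, and C2-O3 stands at 44% of its change in bond order. Averaged over the ring, the three forming and breaking bonds have made 51% of their change in bond order on average, and the saddle point is central.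

Where does the product side stand? The calculation gives a reaction energy of 18.1 kcal/mol in electronic energy at B3LYP-D3/TZVP in the gas phase (between the molecules of the two sides, each as the data set optimised it on its own). What would the back reaction have to climb? The calculation gives a reverse barrier of 54.4 kcal/mol in electronic energy at B3LYP-D3/TZVP in the gas phase (above the separate products, each as the data set optimised it on its own).

Answer: a barrier of 72.5 kcal/mol in electronic energy at B3LYP-D3/TZVP in the gas phase (above the reactant as the data set optimised it on its own); a reaction energy of 18.1 kcal/mol in electronic energy at B3LYP-D3/TZVP in the gas phase (between the molecules of the two sides, each as the data set optimised it on its own).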